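`Cl[C:7]([CH:4]=[CH2:3])=[CH2:6].O=C1C=C(Br)C(=O)[CH:5]=[CH:9]1`

Look at the ring of atoms in which the bonds change: C3, C4, C7, C6, C5 and C9, six atoms that make up the ring at the saddle point, which the calculation has as exo. Where do these atoms come from? Four belong to the diene `Cl[C:7]([CH:4]=[CH2:3])=[CH2:6]`, which carries chlorine on C7. Two belong to the bromoquinone `O=C1C=C(Br)C(=O)[CH:5]=[CH:9]1`, namely C5 and C9, the ring double bond that bears no bromine.

Now read the product, `O=C1C=C(Br)C(=O)[C@@H:5]2[CH2:6][C:7](Cl)=[CH:4][CH2:3][C@H:9]12`. You see two new bonds: C3-C9 forms and C6-C5 forms. C3-C4 drops to a single bond, C7-C6 drops to a single bond, and C9-C5 drops to a single bond. C4-C7 rises to a double bond, so the chlorine ends up on an alkene carbon of the new six-membered ring.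

That is the step as drawn. The geometries of the saddle point and of the minima on both sides were optimised at B3LYP-D3(BJ)/def2-SVP; every other level you meet below is a single point on those structures. How high is the barrier, and how does the number differ from one level to another? You need a convention before any energy: energies are given in electronic energy at B3LYP-D3(BJ)/def2-SVP in the gas phase, unless something else is named, and a barrier is counted from the separated molecules.

At the geometry's own level the calculation finds a barrier of 9.6 kcal/mol in electronic energy above the separated molecules at B3LYP-D3(BJ)/def2-SVP in the gas phase. The product side comes with a reaction energy in electronic energy between the separate, relaxed molecules of the two sides at B3LYP-D3(BJ)/def2-SVP in the gas phase that comes to -44.3 kcal/mol.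

What does the same name with the other basis set give? You get a barrier of 12.5 kcal/mol in electronic energy above the separated molecules at B3LYP-D3(BJ)/def2-TZVP//B3LYP-D3(BJ)/def2-SVP in the gas phase. Against the starting level, going from B3LYP-D3(BJ)/def2-SVP to B3LYP-D3(BJ)/def2-TZVP//B3LYP-D3(BJ)/def2-SVP, in electronic energy in the gas phase, raises the barrier, counted from the separated molecules, by 3.0 kcal/mol. The energy of reaction is then a reaction energy in electronic energy between the separate, relaxed molecules of the two sides at B3LYP-D3(BJ)/def2-TZVP//B3LYP-D3(BJ)/def2-SVP in the gas phase that comes to -36.5 kcal/mol.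

Turn to the next pair of levels. One of them yields a barrier of 12.2 kcal/mol in electronic energy above the separated molecules at M06-2X/6-31G(d)//B3LYP-D3(BJ)/def2-SVP in the gas phase, and going from B3LYP-D3(BJ)/def2-SVP to M06-2X/6-31G(d)//B3LYP-D3(BJ)/def2-SVP, in electronic energy in the gas phase, raises the barrier, counted from the separated molecules, by 2.7 kcal/mol. Its partner yields a barrier of 15.4 kcal/mol in electronic energy above the separated molecules at M06-2X/def2-TZVP//B3LYP-D3(BJ)/def2-SVP in the gas phase, and going from B3LYP-D3(BJ)/def2-SVP to M06-2X/def2-TZVP//B3LYP-D3(BJ)/def2-SVP, in electronic energy in the gas phase, raises the barrier, counted from the separated molecules, by 5.8 kcal/mol.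

One level is left. What does it say of this saddle point? Here you find a barrier of 16.7 kcal/mol in electronic energy above the separated molecules at ωB97X-D/def2-TZVP//B3LYP-D3(BJ)/def2-SVP in the gas phase. As for the difference, going from B3LYP-D3(BJ)/def2-SVP to ωB97X-D/def2-TZVP//B3LYP-D3(BJ)/def2-SVP, in electronic energy in the gas phase, raises the barrier, counted from the separated molecules, by 7.1 kcal/mol. Outside that comparison, ωB97M-V/def2-TZVP, which benchmarks usually find more accurate, gives this step a barrier of 16.0 kcal/mol and a reaction energy of -45.8 kcal/mol on the same geometries.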